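In the ring of `C[C@@H:8]1[CH:3]=[C:5](C2CC2)[CH2:4][C:6](=O)[O:2]1`, C8 bears a methyl group and one hydrogen and is bonded to O2 and C3. C5 bears a cyclopropyl group and is joined to C3, which carries one hydrogen, by the one carbon-carbon double bond of the ring. C4 is a methylene group set between C5 and the carbonyl carbon C6. C6 is bonded to O2, so these two atoms and the carbonyl oxygen make up the ester group of the ring. The ring has six atoms, five carbons and one oxygen, and the molecule is a lactone.

Which bonds go, and what leaves? The reaction as drawn is `C[C@@H:8]1[CH:3]=[C:5](C2CC2)[CH2:4][C:6](=O)[O:2]1>>C/[CH:8]=[CH:3]\[C:5](C1CC1)=[CH2:4].O=[C:6]=[O:2]`. Two ring bonds break, C4-C6 and C8-O2. They flank the O2-C6 bond, and the fragment cut out holds C6, O2 and the carbonyl oxygen. That fragment leaves as carbon dioxide, `O=[C:6]=[O:2]`, and O2-C6 rises to a double bond in the same step.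

What becomes of the four remaining ring carbons? C8, C3, C5 and C4 stay linked as a chain and give the diene `[CH2:4]=[C:5](/[CH:3]=[CH:8]\C)C1CC1`. The one double bond between C3 and C5 gives way to a pair, one from C3 to C8 and one from C5 to C4, and a single bond joins C3 to C5 in the diene.

Where do the substituents end up? The methyl group stays on C8, now a diene end and no longer a stereocentre. The cyclopropyl group stays on C5, an inner carbon of the diene, and its three-membered ring is untouched. C4 becomes the methylene end. As drawn, the methyl group and C5 stand cis across the double bond from C3 to C8.

Energies are electronic, at B3LYP-D3(BJ)/def2-SVP; the barrier is counted from the minimum at the reactant end of the path; each number in a solvent rests on single points at the gas-phase geometries and is set against the gas phase; 0.5 kcal/mol or less counts as about the same. For this step the calculation finds a barrier of 38.5 kcal/mol in the gas phase.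

Acetonitrile lowers the barrier by 3.9 kcal/mol in the conductor-like model and lowers it by 2.9 kcal/mol in SMD. Toluene lowers the barrier by 1.9 kcal/mol in the conductor-like model and lowers it by 1.2 kcal/mol in SMD. In the conductor-like model the barrier comes out 2.0 kcal/mol lower in acetonitrile than in toluene.

By charge is meant the IAO charge. The labelled atoms are C3, C4, C5, C6, C8 and O2, the atoms of the ring as drawn; at them C4-C6 and C8-O2 break, C4-C5, C3-C8 and O2-C6 rise to a double bond, and C5-C3 drops to a single bond. Signs aside, the labelled atoms bear 0.21 e more charge at the transition state than at the reactant end of the path. In every 100 steps computed alike whose labelled atoms bear over 0.10 e more charge, signs aside, at the transition state, acetonitrile in the conductor-like model lowers the barrier in 73, raises it in 7 and leaves it about the same in 20: this step belongs to the 73 with the lower barrier; in SMD acetonitrile lowers this step's barrier.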